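`CO[C:2]1=[CH:1][C@H:7]2[C:6](=O)[O:5][C@@H:4]1[C:8](C)=[C:9]2Br>>CO[c:2]1[cH:1][cH:7][c:9](Br)[c:8](C)[cH:4]1.O=[C:6]=[O:5]`

`CO[C:2]1=[CH:1][C@@H:7]2[C:6](=O)[O:5][C@H:4]1[C:8](C)=[C:9]2OC>>CO[c:2]1[cH:1][cH:7][c:9](OC)[c:8](C)[cH:4]1.O=[C:6]=[O:5]`

One class holds both reactions shown: taken from left to right as drawn, either one is a retro-Diels-Alder loss of carbon dioxide from the bicyclic adduct of a 2-pyrone and an alkyne.

The bromo member has a bromine atom on C9 where the methoxy member has a methoxy group, and that is the single change between them. Left-hand side, in each: one bicyclic molecule, a six-membered carbon ring spanned by an ester bridge. The bridge runs from C7 through the carbonyl carbon C6 and O5 to C4. Right-hand side, in each: two separate molecules, a substituted benzene ring and carbon dioxide. Same bookkeeping for both members: C7-C6 and C4-O5 break, and C6 and O5 end up in the carbon dioxide. O5-C6 rises to a double bond there. No new bond joins two atoms that were unbonded on the left. In the ring, C7-C1, C7-C9, C2-C4 and C4-C8 gain double-bond character, and the drawn double bonds C1-C2 and C9-C8 become bonds of the benzene ring. The changed group sits on C9 on both sides. C9 is an end of neither breaking bond, but it is bonded to C7, an end of C7-C6, and it is itself an end of the ring bonds C7-C9 and C9-C8. C4 lies two bonds from C9, through C8. On the right-hand side the group is a substituent of the benzene ring, at C9 between C7 and C8.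

Lower means further towards the negative; at 1.0 kcal/mol or less apart, two reaction energies are too close to call; one definition serves both members: right-hand side less left-hand side, taken between the separate, relaxed molecules of the two sides; the four reaction energies are electronic energies, computed at B3LYP-D3(BJ)/def2-SVP; reactants and products keep their gas-phase structures, and the solvent model is applied to these in a single-point calculation. In the gas phase, -44.3 kcal/mol is computed as the reaction energy of the bromo member, -45.8 kcal/mol as that of the methoxy member: the methoxy member is lower in reaction energy by 1.5 kcal/mol. In a conductor-like polarizable continuum model of toluene the bromo member shows a reaction energy of -43.0 kcal/mol, the methoxy member one of -44.3 kcal/mol, so that the methoxy member lies 1.3 kcal/mol lower. The difference, the methoxy member's reaction energy less the bromo member's, is what a formal exchange would cost or give: the methoxy member's reaction forwards together with the bromo member's backwards. Putting the conductor-like model of toluene in place of the gas phase shifts the bromo member's reaction energy by +1.3 kcal/mol and the methoxy member's by +1.5 kcal/mol; the difference between the two changes by 0.2 kcal/mol, from -1.5 kcal/mol to -1.3 kcal/mol. For 326 pairs from 245 reactions of the class, 0.1 kcal/mol is the median size of a difference's change, 1.6 kcal/mol that of a reaction energy's shift; in eight pairs out of ten the change is 0.3 kcal/mol or less; a lower member can be named in the gas phase in 247 pairs: in the conductor-like model of toluene the same member is lower in 239, the other in none, and the call is too close in 8; this pair is part of that count. On a further pair from this class, take the difference as it stands in the gas phase and use that value in the conductor-like model of toluene: eight pairs out of ten stay within 0.3 kcal/mol; the ranking is kept in 239 of 247 ranked pairs; one reaction energy alone shifts by 1.6 kcal/mol in the median, at least double the 0.1 kcal/mol of a difference; the counts compare one setting with the other and give no verdict on the continuum model. In this pair the difference changes by 0.2 kcal/mol, within the rule's 0.3 kcal/mol; the methoxy member stays the lower member, in the gas phase and in the conductor-like model of toluene.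

How often such an estimate holds was counted on some computed cases of the class; for further cases it may hold less often.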